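The reaction as drawn, `CC(=O)[N-:1]/[N+:6](C)=[N:8]/C.c1coc([C:5]#[CH:2])n1>>CC(=O)[N:1]1[N:6](C)[N:8](C)[C:5](c2ncco2)=[CH:2]1`, places an acetyl group on N1, a methyl group on N6, a second methyl group on N8, an oxazole ring on C5 and a single hydrogen on C2. As drawn, from left to right, this step is a 1,3-dipolar cycloaddition of an azimine to an alkyne.

The azimine `C/[N:8]=[N+:6](\C)[N-:1]C(C)=O` is an open chain of three nitrogen atoms, N1, N6 and N8. Its formal charges lie on two neighbouring atoms: N1, the end of the chain that carries the acetyl group, is drawn with a negative charge, and the central N6 with a positive one. N6 is joined to N1 by a single bond and to N8 by a double bond. N8, the other end of the chain, carries no formal charge, and its one substituent is the methyl group. The alkyne `[CH:2]#[C:5]c1ncco1` is a terminal one: C5 and C2 are joined by a triple bond, C2 is the terminal carbon, and C5 is attached to the oxazole carbon that stands between the ring oxygen and the ring nitrogen. The oxazole ring is five-membered, and none of its bonds changes as drawn.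

Two bonds form, N8-C5 and N1-C2. The acetyl-bearing end of the chain, N1, is joined to the terminal carbon C2, and the methyl-bearing end, N8, to the oxazole-bearing carbon C5. N8-N6 drops to a single bond, and C5-C2 drops to a double bond.

The product `CC(=O)[N:1]1[CH:2]=[C:5](c2ncco2)[N:8](C)[N:6]1C` is neutral as drawn and holds a new five-membered ring of N1, N6, N8, C5 and C2, with the acetyl group on N1, methyl groups on N6 and N8, and a C5-C2 double bond that bears the oxazole ring on C5 and the hydrogen on C2.

In this class two molecules meet at the saddle point; level, geometries and harmonic frequencies: B3LYP-D3(BJ)/def2-SVP, gas phase; both barriers count from the separated molecules. Vibrations keep half a quantum each even at absolute zero: the zero-point energy; its change on the way to the saddle point goes into the barrier. In electronic energy 2.5 kcal/mol, with zero-point energy 3.6 kcal/mol: this reaction's correction comes to +1.1 kcal/mol. Over 338 counted reactions of the class: a median of +1.0 kcal/mol, +0.7 kcal/mol to +1.3 kcal/mol for four in five. For a further reaction of the class: its electronic barrier plus 1.0 kcal/mol, margin 0.3 kcal/mol: enough in at least four of five counted reactions. Here: 2.5 kcal/mol plus 1.0 kcal/mol makes 3.5 kcal/mol, against 3.6 kcal/mol computed: 0.1 kcal/mol apart, inside the margin. This step's electronic barrier is better taken from ωB97M-V/def2-TZVP, which on the same geometries gives 10.4 kcal/mol.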